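The groups next to the metal come first, and the whole step reads as follows. `CC(=O)O[C@H]1/C(C)=C\[C@@]2(C)C(=CC(=O)C[C@@H]2C)CC[C:5]1=[O:1].[RuH2:6]<-1<-2(<-[P](C)(C)CC[NH:3]1CC[P]2(C)C)<-[C-]#[O+]>>CC(=O)O[C@H]1/C(C)=C\[C@@]2(C)C(=CC(=O)C[C@@H]2C)CC[C@@H:5]1[O-:1].[RuH+:6]<-1<-2(<-[P](C)(CC[NH:3]1CC[P]2(C)C)C)<-[C-]#[O+]`. The ligands of Ru6 at the start include carbon monoxide and an amine pincer with two dimethylphosphino arms. A further hydride sits on Ru6 besides H6, and H3 is bonded to N3. Both geometries and energies come from the neural network potential OrbMol v2. Arrows in the drawing mark ligands that give both electrons of the bond. At the start the two molecules lie together as a single complex. The other molecule is a ketone, with O1 on C5 in a carbon ring, and an acetoxy group sits on the ring carbon next to C5. The step is the shift of a hydride from a pincer complex of ruthenium to a carbonyl group, as far as the ion pair. In the drawing C5-H6 forms while Ru6-H6 breaks.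

The forecaster was given the structures, the type of step, the method and a remark on the start, but no number. The forecaster judged that H6 and the other hydride competed for the same metal orbital, leaving the Ru6-H6 bond weak and strongly hydridic, while the phosphine arms and the amine added electron density that carbon monoxide withdrew only in part. It reasoned that the small dimethylphosphino arms hindered approach very little, and that the acetoxy group activated the ketone by pulling electrons from C5 and lowering the acceptor orbital. It expected H3 to hydrogen bond to O1 and stabilise the charge growing there, with N3-H3 staying intact. It judged that charge separation cost energy in the gas phase, but that the short contact between the ion pair partners offset much of this. It reasoned that the ring substituents around C5 and the limited angle of approach added a little strain, and that a hydrogen-bonded encounter complex at the start added further to the barrier. Overall it expected a modest barrier and, from the strong donor and the activated acceptor, a fairly early saddle point, with C5-H6 still long and Ru6-H6 stretched only modestly.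

OrbMol v2 aims to copy ωB97M-V/def2-TZVPD, and a small network taught at that level on similar steps corrected the electronic energies. Electronic energies include no zero-point energy, while a hydrogen moves in this step. The zero is the starting form, in gas-phase electronic energy. The computation finds a barrier that comes to 5.1 kcal/mol. The start is one located arrangement of the partners, in one conformer, which need not be the lowest. The forecast of 9.0 kcal/mol for the barrier turned out 3.9 kcal/mol too high. The end lies at 0.1 kcal/mol against the start, which counts as level. No bond lengths are given for the start and the end, as too few were checked.

The geometry follows, beginning with the moving hydrogen. C5-H6 is 1.66 Å in the transition state. On C5-H6 in the transition structure the forecaster named 1.60 Å, which is 0.06 Å too short. At the saddle point Ru6-H6 stands at 1.76 Å. The guess for Ru6-H6 in the transition structure, 1.79 Å, lay 0.03 Å too long. The angle Ru6-H6-C5 measures 143° in the transition state. The amine proton and the ketone oxygen come next. O1···H3 is 1.93 Å in the transition state, and N3-H3 measures 1.03 Å at the transition state. At the transition state the angle N3-H3-O1 comes to 148°. The ketone and the metal frame complete the picture. O1-C5 is 1.24 Å in the transition structure, and Ru6-N3 reads 2.19 Å at the saddle point. H3 stays on N3, and at the end it holds O1 in an ion pair, and its own move was not followed. Though it is not drawn, at the end H6 is still held by Ru6 as well.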